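`C1C[C:3](C2CC2)([C:6](=[O:7])[N-:5][Cl:2])C1`

Question: which number is "the barrier" of this step, and how does it depend on the kind of energy and the level of theory?

C3 stands in a four-membered ring and carries a cyclopropyl group, and its remaining substituent is the carbonyl carbon C6. C6 holds O7 and N5; N5 bears the formal negative charge and the chlorine Cl2. The step as drawn is `C1C[C:3](C2CC2)([C:6](=[O:7])[N-:5][Cl:2])C1>>C1C[C:3](C2CC2)([N:5]=[C:6]=[O:7])C1.[Cl-:2]`. As drawn, from left to right, this step is a Hofmann rearrangement of an N-haloamide anion to an isocyanate and a halide ion.

Reading the two sides against each other, C3 exchanges its bond to C6 for a bond to N5: C3-N5 forms and C3-C6 breaks. N5-Cl2 breaks as well, and chlorine leaves as the chloride ion with the negative charge. C6-N5 rises to a double bond, so N5, C6 and O7 form a chain with two double bonds, attached to C3 through N5.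

Three questions are open. How high does the saddle point between these two sides stand above the reactant? What becomes of that height once zero-point energy, enthalpy and free energy replace the bare electronic energy? And what do other levels of theory make of the same geometries?

Unless something else is named, an energy here is an electronic energy at ωB97M-V/def2-TZVP on geometries from B3LYP-D3(BJ)/ma-def2-SVP (with p functions on hydrogen) in a conductor-like polarizable continuum model of water and a barrier is counted from the reactant at its lowest located minimum; the geometries were optimised in that medium too. The calculation places the saddle point at a 19.8 kcal/mol barrier at ωB97M-V/def2-TZVP//B3LYP-D3(BJ)/ma-def2-SVP (with p functions on hydrogen) in a conductor-like polarizable continuum model of water, in electronic energy, above the reactant at its lowest located minimum.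

Now the kinds of energy, one at a time. With zero-point energy included, the step has an 18.2 kcal/mol barrier at ωB97M-V/def2-TZVP//B3LYP-D3(BJ)/ma-def2-SVP (with p functions on hydrogen) in a conductor-like polarizable continuum model of water, in electronic energy with zero-point energy, above the reactant at its lowest located minimum. Enthalpy comes next, with an 18.5 kcal/mol barrier at ωB97M-V/def2-TZVP//B3LYP-D3(BJ)/ma-def2-SVP (with p functions on hydrogen) in a conductor-like polarizable continuum model of water, in enthalpy, above the reactant at its lowest located minimum. The free energy stands at a 17.8 kcal/mol barrier at ωB97M-V/def2-TZVP//B3LYP-D3(BJ)/ma-def2-SVP (with p functions on hydrogen) in a conductor-like polarizable continuum model of water, in free energy (harmonic, 1 atm), above the reactant at its lowest located minimum.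

The treatment of low modes after Grimme places the entropy of each vibration between that of a harmonic oscillator and that of a free rotor, the closer to the rotor the softer the vibration, while zero-point energy and enthalpy stay harmonic. With that treatment the free energy stands at a 17.8 kcal/mol barrier at ωB97M-V/def2-TZVP//B3LYP-D3(BJ)/ma-def2-SVP (with p functions on hydrogen) in a conductor-like polarizable continuum model of water, in free energy (low modes after Grimme, 1 atm), above the reactant at its lowest located minimum.

The standard state is the remaining choice. Under the other standard state, the harmonic free energy stands at a 17.8 kcal/mol barrier at ωB97M-V/def2-TZVP//B3LYP-D3(BJ)/ma-def2-SVP (with p functions on hydrogen) in a conductor-like polarizable continuum model of water, in free energy (harmonic, 1 M), above the reactant at its lowest located minimum. With the low modes after Grimme, that standard state has a 17.8 kcal/mol barrier at ωB97M-V/def2-TZVP//B3LYP-D3(BJ)/ma-def2-SVP (with p functions on hydrogen) in a conductor-like polarizable continuum model of water, in free energy (low modes after Grimme, 1 M), above the reactant at its lowest located minimum.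

Now the level of theory, with the geometries kept and the energy bare again. On the geometries optimised at B3LYP-D3(BJ)/ma-def2-SVP (with p functions on hydrogen), the saddle point's and those of the minima on both sides, the barrier in electronic energy above the reactant at its lowest located minimum in a conductor-like polarizable continuum model of water comes to 11.8 kcal/mol at B3LYP-D3(BJ)/ma-def2-SVP (with p functions on hydrogen), 13.3 kcal/mol at B3LYP-D3(BJ)/def2-TZVP, 17.4 kcal/mol at PBE0-D3(BJ)/def2-TZVP, 18.8 kcal/mol at ωB97X-D/def2-TZVP and 19.8 kcal/mol at ωB97M-V/def2-TZVP.

Where the step leads remains. The path ends with a -49.1 kcal/mol reaction energy at B3LYP-D3(BJ)/ma-def2-SVP (with p functions on hydrogen) in a conductor-like polarizable continuum model of water, in electronic energy, between the minima at the two ends of the path. The step closes on a -41.8 kcal/mol reaction energy at ωB97M-V/def2-TZVP//B3LYP-D3(BJ)/ma-def2-SVP (with p functions on hydrogen) in a conductor-like polarizable continuum model of water, in electronic energy, between the minima at the two ends of the path.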